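`[c:6]1([c:1](-[c:5]2[cH:12]cc3c(cccc3[c:8]2[OH:7])CC)[o:10]c[c:4]1CC)[C:3](=[O:9])[OH:2]`

I see a naphthalene and a furan, joined by a single bond from C5 to C1.

`[c:6]1([c:1](-[c:5]2[cH:12]cc3c(cccc3[c:8]2[OH:7])CC)[o:10]c[c:4]1CC)[C:3](=[O:9])[OH:2]`

That bond is the part I watch. Nothing forms or breaks here, and start and end look alike on paper. The step is a biaryl-type turn through the plane. Around C5-C1, C6 bears an acyl carbon, O10 is bare, C8 bears a hydroxy group and C12 bears a hydrogen. In the flat form C8 lines up with O10, and C12 with C6. A second flat form, C8 beside C6, was left out. I look at the rest of the drawing. The far ring of the naphthalene carries an ethyl group. The furan carries another on C4, and C4 sits beside C6. The carboxylic acid hangs from C6 through C3, with O2 as its hydroxy oxygen and O9 as its carbonyl oxygen. H7 sits on the oxygen attached to C8. H12 sits on C12. I take my numbers from a single place. The energies and structures come from the neural network potential OrbMol v2.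

The forecaster noted that the acid, wedged between the ethyl group and the naphthyl ring, had to sit well out of the furan plane. It reasoned that the hydroxyl could not point towards its peri hydrogen and leaned towards the furan instead, which put C8 on the side of C6 at the start, with H7 donating to carbonyl O9. That long contact, it judged, needed rings turned strongly against each other, far more than in a simple aryl furan. On the requested path it saw the hydroxyl left with only the poor acceptor O10, and most of the strong hydrogen bond lost. It also saw H12 pressing against C6, though it thought that a carboxyl turned perpendicular relieved much of this. The wide exterior angles of the furan ring, the gain in conjugation and the small O10 side softened the penalty in its view. It settled on a moderate barrier, mainly the lost hydrogen bond plus some crowding.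

Now the calculation. How tall is the hill? I begin at the bottom. Barriers count from the starting minimum, as gas-phase electronic energy, except where stated. The path takes a climb of 4.0 kcal/mol in electronic energy to the saddle point. The barrier is that of one starting conformer. Beside that figure I set a barrier of 4.8 kcal/mol in free energy at 298 K, Grimme's treatment of low modes. I hold the forecast against the climb. On the barrier in electronic energy the forecaster gave 7.0 kcal/mol, which is 3.0 kcal/mol too high. I check the books on the whole journey. The end lies at 0.0 kcal/mol in electronic energy against the start, which counts as level. In free energy at 298 K, the end minus the start is 0.0 kcal/mol.

Next I follow the geometry along the path. Before the turn the twist of one ring against the other is about 40°, at the saddle point 12°, after the turn about 40°. The torsion angle C8-C5-C1-C6 is 164° at the saddle point. C5-C1 runs from 1.46 Å through 1.47 Å in the transition structure to 1.46 Å. I look at the contacts at the crossing. Where C8 passes O10, H7···O10 closes to 1.77 Å at the saddle point. Where C12 passes C6, H12···O2 closes to 2.16 Å at the transition state. I keep my eye on the carboxylic acid. A turn about C6-C3 comes with the motion. I keep the origin of these numbers in mind. The potential imitates ωB97M-V/def2-TZVPD. Last, I hold the forecast against the opening geometry. On the twist at the start the forecaster named 50°, which is about 10° too wide.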